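The first structure is `CC(C)=C(N)C(N)[C-]=[NH2+]`, written with labels on the atoms that matter as `C[C:4](C)=[C:2]([NH2:8])[CH:7](N)[C-:5]=[NH2+:1]`. I take it from the left. C4 carries two methyl groups and is drawn with a double bond to C2. C2 carries the amino group N8 and has a single bond to C7. C7 is a carbon with four single bonds: one to a hydrogen, one to an amino group of its own, one to C2 and one to C5. C5 is the odd atom of the drawing. It has two neighbours, C7 and N1, it bears a formal negative charge, and it is drawn with a double bond to N1, which holds two hydrogens and the formal positive charge. The molecule is an open chain with no ring in it.

Which of several like atoms carries a label into the next step is our convention, no finding; otherwise an atom keeps its label throughout. From the first structure to the last, by the labels: C5-C4 is there at the end and was not at the start; C2-C7 was there at the start and is not at the end; C2-C5 forms and breaks again on the way.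

What does each of the two steps do to the carbon skeleton? How high is each barrier, how far have the changing bonds come at each saddle point, and where does the last structure lie in energy?

In step 1 C2-C5 forms and C2-C7 breaks. In the reactant the alkenyl group made of C4 and C2 is attached to C7. In the product it is attached to C5, the neighbour of C7. The product is `CC(C)=C(N)/C(N)=C/N`, with labels `C[C:4](C)=[C:2](/[C:5]([NH2:1])=[CH:7]/N)[NH2:8]`. In it C5 has three neighbours, C2, C7 and N1, and the formal charges are gone. As drawn, C5-N1 drops to a single bond, which leaves N1 as an ordinary amino group, and C5-C7 rises to a double bond. C7 keeps its hydrogen and its amino group and now holds them on a double bond. Every hydrogen sits on the atom that held it in the reactant. The drawing shows two carbon-carbon double bonds joined by C2-C5, the new bond, with three amino groups spread over C2, C5 and C7.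

How much does this shift cost? All energies here are electronic energies, without zero-point or thermal corrections, at B3LYP-D3/TZVP in the gas phase; a barrier counts from the molecule before its step, optimised on its own. Bond orders and charges are ours, at B3LYP-D3(BJ)/def2-SVP on the RGD1 data set's geometries; the energies, at B3LYP-D3/TZVP, are the set's own; it tied each saddle point to its reaction by a trained classifier and reports no path followed from any of them at a DFT level. For this shift the calculation finds a barrier of 28.9 kcal/mol for step 1. The step comes with a reaction energy of -33.7 kcal/mol for step 1.

What does the saddle point look like? Of the four atoms whose bonds change in this step, C2, C5, C7 and N1, three form a ring there, namely C2, C5 and C7, and N1 stands outside it. The optimised structure has C2-C5 at 1.82 Å and C2-C7 at 1.83 Å at the saddle point of step 1. A word of definition for what comes next: charges are IAO charges and bond orders are Wiberg bond orders in the IAO basis, at B3LYP-D3(BJ)/def2-SVP on the data set's geometries. The two bonds to C2 come out with a bond order of 0.52 for C2-C5 at the saddle point of step 1 and a bond order of 0.53 for C2-C7. The two bonds that change their order show a bond order of 1.26 for C5-N1 and a bond order of 1.26 for C5-C7.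

Standing at this product, what are the two ways out of it? From the product of step 1 the way back is lower than the way on: 62.6 kcal/mol back over step 1's saddle point, 70.9 kcal/mol on over step 2's.

The second step takes up this product. In step 2 C5-C4 forms and C2-C5 breaks. In the reactant of this step C5 is attached to C2. In the product it is attached to C4, the neighbour of C2 across the double bond that carries the two methyl groups. The group that changes its point of attachment here is the alkenyl group of C5 and C7, with its two amino groups. The product is `CC(C)([C-]=[NH2+])/C(N)=C/N`, with labels `C[C:4](C)(/[C:5]([NH2:1])=[CH:7]/N)[C-:2]=[NH2+:8]`. C4 is now a carbon with four carbon neighbours: the two methyl groups, C5 and C2. As drawn, C2-C4 drops to a single bond and C2-N8 rises to a double bond. C2 is left with two neighbours, C4 and N8, and bears a formal negative charge, while N8 bears the formal positive charge. The double bond between C5 and C7 and its two amino groups stand as they do in the reactant of this step, and here too every hydrogen sits on the atom that held it in that reactant.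

The computed cost is a barrier of 70.9 kcal/mol for step 2. The step has a reaction energy of 35.9 kcal/mol for step 2. Seen from the product side there is a reverse barrier of 35.0 kcal/mol for step 2.

At this saddle point the four atoms to watch are C2, C4, C5 and N8. Three of them, C2, C4 and C5, form a ring, and N8 stands outside it. The ring has C5-C4 at 1.89 Å and C2-C5 at 1.69 Å at the saddle point of step 2. These two bonds carry a bond order of 0.46 for C5-C4 and a bond order of 0.67 for C2-C5. Beside them stand a bond order of 1.20 for C2-N8 and a bond order of 1.28 for C2-C4.

We have joined these steps, which the data set holds as separate entries: one entry's product is the next entry's reactant, and its energies in the two entries agree within 0.05 kcal/mol. The numbers do not say that a molecule would take this road. How is a height on the common scale made? The product of step 1 lies 33.7 kcal/mol below the starting molecule; step 2's barrier is 70.9 kcal/mol; so its saddle point lies 37.2 kcal/mol above the starting molecule. The highest point of this chain is the saddle point of step 2, 37.2 kcal/mol above the starting molecule. As for the last structure, this chain ends 2.2 kcal/mol above the starting molecule. On the two barriers side by side: step 2 has the largest barrier, 70.9 kcal/mol, which is also the largest rise to any later saddle point: judged by electronic energy, it is the slowest step of this chain.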